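Take the bonds to be made and broken in `Fc1c(F)c(F)c([C:9]#[N+:1][CH2-:6])c(F)c1F.Fc1cc(F)cc([C:5]#[N:8])c1>>Fc1cc(F)cc([C:5]2=[N:8][CH2:6][N:1]=[C:9]2c2c(F)c(F)c(F)c(F)c2F)c1`: C9-C5 and C6-N8 are the two that form, and none breaks. The step drawn here, read from left to right, is a 1,3-dipolar cycloaddition of a nitrile ylide to a cyano group. Which molecule carries the charges? Look at `[CH2-:6][N+:1]#[C:9]c1c(F)c(F)c(F)c(F)c1F`, whose three-atom chain runs C9, N1, C6. C9 carries a pentafluorophenyl ring, a benzene ring with five fluorines, and is joined to N1 by a triple bond as drawn. N1 bears the formal plus charge and has a single bond to C6. C6 is a methylene end with two hydrogens and the formal minus charge. And the partner? That is `[N:8]#[C:5]c1cc(F)cc(F)c1`, a benzene ring with two fluorines, each meta to the cyano group. The cyano group consists of C5, attached to the ring, and N8, joined by a triple bond. Which atom pairs with which? You pair C9 with C5, carbon to carbon, and C6 with N8, the methylene end to the nitrile nitrogen. What does C5-N8 become? Drawn as a triple bond in the reactant, it stands as a double bond in the product. What is new in `Fc1cc(F)cc([C:5]2=[N:8][CH2:6][N:1]=[C:9]2c2c(F)c(F)c(F)c(F)c2F)c1`? It has a five-membered ring of three carbons and two nitrogens. C6 is now a methylene group between two nitrogens, with no formal charge on it or on N1, and C9 and C5 each bear an aryl ring and a double bond to nitrogen. The class here is one where two molecules meet at the saddle point; the barriers stand above the separated molecules, and B3LYP-D3(BJ)/def2-SVP supplied energies, geometries and harmonic frequencies, for ideal gases at 298.15 K, 1 atm each. The Gibbs free energy of activation is the electronic barrier plus the changes in zero-point energy and thermal enthalpy, plus the entropy term, which is minus the temperature times the change in entropy. In free energy the barrier of this step reads 16.0 kcal/mol, in electronic energy 3.1 kcal/mol: they differ by the correction, +12.9 kcal/mol. At the saddle point the two partners travel and tumble as one body; the free motion that is lost shows in the entropy term, +12.2 kcal/mol by itself. The corrections of 34 counted steps of the class have a median of +13.3 kcal/mol; four fifths lie from +12.7 kcal/mol to +14.2 kcal/mol; the step told here lies inside that range. On a further step of the class add 13.3 kcal/mol to the electronic barrier and keep a margin of 0.9 kcal/mol: that held in at least four of five counted steps. This step's own sum, 16.4 kcal/mol, misses the computed 16.0 kcal/mol by 0.4 kcal/mol: inside the margin.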